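Notes on this pair, structures first: `COC[c:2]1o[cH:4][cH:7][cH:1]1.C[N:3]=[O:8]>>COC[C@@:2]12O[C@@H:4]([CH:7]=[CH:1]1)[N:3](C)[O:8]2` and `CC[c:2]1o[cH:4][cH:7][cH:1]1.C[N:3]=[O:8]>>CC[C@:2]12O[C@H:4]([CH:7]=[CH:1]1)[N:3](C)[O:8]2`.

Read from left to right, both reactions drawn here are of one class: each is a hetero-Diels-Alder reaction of a diene with a heterodienophile.

Same in both the methoxymethyl member and the ethyl member: one partner is nitrosomethane, with a methyl on N3 and a double bond N3-O8, and the other is a furan, a five-membered ring of the ring oxygen, C2, C1, C7 and C4. C2 and C4 are the two carbons next to the ring oxygen, and they are the ends of the diene. The nitroso group adds across them: C4-N3 forms and C2-O8 forms. That makes two new bonds, and no bond breaks. N3-O8 drops to a single bond, and so do C4-C7 and C1-C2, while C7-C1 rises to a double bond.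

The one thing changed is the group on C2: methoxymethyl in the methoxymethyl member, ethyl in the ethyl member. It sits directly on an atom that gains a bond. Both groups are attached through a methylene carbon; the next atom out is oxygen in methoxymethyl and carbon in ethyl.

Each product is a bridged bicycle: a six-membered ring of C2, O8, N3, C4, C7 and C1, with the old ring oxygen bridging C2 and C4. The methyl stays on N3 and the varied group on C2.

The energies at both levels rest on the geometries optimised at B3LYP-D3(BJ)/def2-SVP; no lower barrier is named where the two lie within 1.0 kcal/mol; electronic energy and the gas phase hold for every barrier here; a barrier means, for both members, the height above the separated molecules.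

At B3LYP-D3(BJ)/def2-SVP the calculation gives 9.7 kcal/mol for the methoxymethyl member and 11.1 kcal/mol for the ethyl member: the two lie 1.4 kcal/mol apart, and the methoxymethyl member has the lower barrier.

At ωB97M-V/def2-TZVP the barrier is 15.7 kcal/mol for the methoxymethyl member and 16.2 kcal/mol for the ethyl member; the gap, 0.5 kcal/mol, is too close to call.

The methoxymethyl member's barrier moves by +6.0 kcal/mol from B3LYP-D3(BJ)/def2-SVP to ωB97M-V/def2-TZVP, the ethyl member's by +5.1 kcal/mol; the gap between the two, counted as the ethyl member's barrier less the methoxymethyl member's, changes from +1.4 kcal/mol to +0.5 kcal/mol, by 0.9 kcal/mol.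

Among 509 counted pairs that 516 reactions of the class form, the sizes of the moves have these medians: 5.1 kcal/mol for a barrier, 0.5 kcal/mol for a gap; for eight of ten gaps the move is 0.9 kcal/mol or less; of the 357 pairs whose gap is called at B3LYP-D3(BJ)/def2-SVP, the order is kept at ωB97M-V/def2-TZVP by 331, turned round by 1 and too close to call for 25; this pair is one of those counted.

If a further pair of this class is in question, the estimate of the gap at ωB97M-V/def2-TZVP is the gap at B3LYP-D3(BJ)/def2-SVP, to within 0.9 kcal/mol in eight cases of ten; a barrier by itself moves by 5.1 kcal/mol in the median, at least twice as far as a gap (0.5 kcal/mol); these numbers are on the change of level alone, not on how true either level is.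

With 0.9 kcal/mol, the move of this pair's gap lies within the 0.9 kcal/mol that eight of ten keep; the pair's order, called at B3LYP-D3(BJ)/def2-SVP, comes too close to call at ωB97M-V/def2-TZVP.

How often such an estimate holds was counted on some computed cases of the class; for further cases it may hold less often.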